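`[N-:1]=[N+:4]=[O:8].CC(C)[C:6]1=[CH:3]CCC1`

Notes for later, one step only. Start with the alkene partner. Its double bond sits in a five-membered ring. C6 is the ring carbon that carries the isopropyl group, and besides C3 it has a ring methylene as neighbour. C3 carries one hydrogen and a ring methylene of its own. So the two alkene carbons differ: one bears a branched alkyl group, the other a hydrogen. The other partner is a chain of three atoms: N1 at one end, N4 in the middle, O8 at the other end. N1 bears the formal negative charge, N4 the formal positive charge, and O8 none. The reaction as drawn: `[N-:1]=[N+:4]=[O:8].CC(C)[C:6]1=[CH:3]CCC1>>CC(C)[C@@:6]12CCC[C@@H:3]1[O:8][N:4]=[N:1]2`.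

The step drawn here, read from left to right, is a 1,3-dipolar cycloaddition of nitrous oxide to an alkene.

Reading the two sides against each other, two bonds form: O8-C3 forms at the ring carbon with the hydrogen, and N1-C6 forms at the ring carbon with the isopropyl group. C3-C6 drops to a single bond, and O8-N4 drops to a single bond. N1-N4 is drawn double on both sides. The new ring holds C3, C6, N1, N4 and O8, five atoms, and it shares C3-C6 with the carbocycle. C6 ends with four neighbours: the isopropyl carbon, a ring methylene, C3 and N1. C3 keeps its hydrogen and gains O8 as a neighbour.

Conventions for everything below: energies are given in electronic energy at B3LYP-D3(BJ)/def2-SVP in the gas phase and a barrier is counted from the complex of the two partners, unless something else is named. Also, the bond orders are of Wiberg's kind, in the IAO basis. Along the path the bonds change in one stage.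

The atoms to look at now are O8 and C3, and N1 and C6. At 1% of the stretch of the path in which the bonds change, the electronic energy at B3LYP-D3(BJ)/def2-SVP in the gas phase is 14.7 kcal/mol above the complex of the two partners, with O8-C3 at 2.48 Å (bond order 0.05), N1-C6 at 2.48 Å (0.05).

Where does the transition state lie? 42% of the stretch of the path in which the bonds change lies before the transition state. Early or late is judged here by the bond orders: on average the two forming bonds have come 37% of their way at the transition state (early under 40%, late over 60%), which makes it early; the place on the way, in per cent of the stretch, is a second measure.

How high is the climb to it? The climb comes out as a 25.9 kcal/mol barrier in electronic energy above the complex of the two partners at B3LYP-D3(BJ)/def2-SVP in the gas phase. Beside it stands a 30.1 kcal/mol barrier in electronic energy above the complex of the two partners at ωB97M-V/def2-TZVP//B3LYP-D3(BJ)/def2-SVP in the gas phase.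

Back to the pairs O8 and C3, N1 and C6. At 42% of the stretch of the path in which the bonds change, the electronic energy at B3LYP-D3(BJ)/def2-SVP in the gas phase is 25.9 kcal/mol above the complex of the two partners, with O8-C3 at 2.12 Å (bond order 0.31), N1-C6 at 2.07 Å (0.39). From the point at 42% of that stretch the energy has 33.9 kcal/mol yet to fall to the minimum at the product end of the path. The step has a reaction energy of -8.0 kcal/mol in electronic energy between the minima at the two ends of the path at B3LYP-D3(BJ)/def2-SVP in the gas phase.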